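We begin with the ring in which the bonds change, and we draw the whole step on the board: `N#C[C@H:7]([CH2:2]C(F)(F)F)[O:8][CH:4]=[O:3]>>N#C/[CH:7]=[CH:2]/C(F)(F)F.[O:8]=[CH:4][OH:3]`. Six atoms close that ring at the transition state: H2, C2, C7, O8, C4 and O3. Let us walk round it. C2 carries the trifluoromethyl group and H2. C7 carries the cyano group and O8. O8 links C7 to C4, and C4 carries O3 as its carbonyl oxygen. Reading across the arrow, H2-C2 breaks and H2-O3 forms. C7-O8 breaks as well. In the drawing, C2-C7 rises to a double bond, O8-C4 rises to a double bond, and C4-O3 drops to a single bond. The ester comes apart into two molecules, the alkene `N#C/C=C/C(F)(F)F` and the acid `O=CO`. As drawn, from left to right, this step is an ester pyrolysis (syn elimination of an acid from a carboxylic or carbonic ester).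

Now we want a number for this saddle point. When one of us says "the barrier", what exactly is being quoted? From which point is it counted? Does the value stay where it is when we change the level on the same structures? And what happens once we surround those structures with a continuum?

Let us fix a convention: what follows is electronic energy at ωB97M-V/def2-TZVP on geometries from B3LYP-D3(BJ)/def2-SVP in the gas phase, with each barrier counted from the reactant at its lowest located minimum, wherever nothing else is named. For this saddle point the calculation gives a barrier of 50.6 kcal/mol in electronic energy above the reactant at its lowest located minimum at ωB97M-V/def2-TZVP//B3LYP-D3(BJ)/def2-SVP in the gas phase.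

That is one number. Now we hold the atoms where they are and change only the level. What do the others make of the same structures? On the geometries optimised at B3LYP-D3(BJ)/def2-SVP, the saddle point's and those of the minima on both sides, the barrier in electronic energy above the reactant at its lowest located minimum in the gas phase comes to 45.6 kcal/mol at B3LYP-D3(BJ)/def2-SVP, 52.6 kcal/mol at M06-2X/6-311+G(d,p), 47.1 kcal/mol at PBE0-D3(BJ)/def2-TZVP, 50.1 kcal/mol at ωB97X-D/6-311+G(d,p) and 50.6 kcal/mol at ωB97M-V/def2-TZVP.

Against the level that produced the geometries we can set three of them. Take the first comparison: with B3LYP-D3(BJ)/def2-SVP as the reference, M06-2X/6-311+G(d,p)//B3LYP-D3(BJ)/def2-SVP gives a barrier, counted from the reactant at its lowest located minimum, that is 7.0 kcal/mol higher, in electronic energy in the gas phase. Next on the board, with B3LYP-D3(BJ)/def2-SVP as the reference, PBE0-D3(BJ)/def2-TZVP//B3LYP-D3(BJ)/def2-SVP gives a barrier, counted from the reactant at its lowest located minimum, that is 1.5 kcal/mol higher, in electronic energy in the gas phase. And for the third, with B3LYP-D3(BJ)/def2-SVP as the reference, ωB97X-D/6-311+G(d,p)//B3LYP-D3(BJ)/def2-SVP gives a barrier, counted from the reactant at its lowest located minimum, that is 4.5 kcal/mol higher, in electronic energy in the gas phase.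

The continuum comes last. Take one solvent, treated in two ways. The barrier, counted from the reactant at its lowest located minimum, rises by 1.1 kcal/mol on the way from the gas phase into a conductor-like polarizable continuum model of acetonitrile, at B3LYP-D3(BJ)/def2-SVP, in electronic energy. In the second treatment, the barrier, counted from the reactant at its lowest located minimum, rises by 1.5 kcal/mol on the way from the gas phase into the SMD (solvation model based on density) continuum model of acetonitrile, at B3LYP-D3(BJ)/def2-SVP, in electronic energy.

Now the other solvent, again in two ways. The barrier, counted from the reactant at its lowest located minimum, moves by 0.6 kcal/mol on the way from the gas phase into a conductor-like polarizable continuum model of toluene, at B3LYP-D3(BJ)/def2-SVP, in electronic energy: the two values count as about the same. In the second treatment, the barrier, counted from the reactant at its lowest located minimum, moves by 0.8 kcal/mol on the way from the gas phase into the SMD (solvation model based on density) continuum model of toluene, at B3LYP-D3(BJ)/def2-SVP, in electronic energy: the two values count as about the same.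

Where does the step lead? The step has a reaction energy of 7.5 kcal/mol in electronic energy between the minima at the two ends of the path at B3LYP-D3(BJ)/def2-SVP in the gas phase. The step shows a reaction energy of 9.2 kcal/mol in electronic energy between the minima at the two ends of the path at ωB97M-V/def2-TZVP//B3LYP-D3(BJ)/def2-SVP in the gas phase.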